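The forecaster thought first of the carbon that bears the tert-butyl group and of the diazo unit attached to it. The step it was looking at is `CC(C)(C)[CH:9]=[N+:4]=[N-:8].c1cc([C:1]#[CH:7])ccn1>>CC(C)(C)[C@H:9]1[N:4]=[N:8][CH:7]=[C:1]1c1ccncc1`. The step drawn here, read from left to right, is a 1,3-dipolar cycloaddition of a diazo compound to an alkyne. Partner A is `CC(C)(C)[CH:9]=[N+:4]=[N-:8]`, which bears N4, N8 and C9, and partner B is `[CH:7]#[C:1]c1ccncc1`, which bears C1 and C7. Read off the drawing, two bonds form, C9-C1 and N8-C7, and a ring of five atoms closes in the product. In the same step C9-N4 drops to a single bond and C1-C7 drops from a triple to a double bond.

The forecaster reasoned that C9 was a nucleophilic site and that the tert-butyl group on C9 would raise the filled orbital of the dipole. The pyridyl ring on C1 was thought to lower the empty orbital of partner B. The forecaster concluded that the main interaction would run from the filled orbital of partner A to the empty orbital of partner B. It also reasoned that the pyridyl ring would polarize the triple bond and that the larger coefficient of the empty orbital would sit on C7. That alone would argue for N8-C7 to form ahead. The forecaster judged C9 to be the stronger bond-forming site, however, and it inferred that the nitrogen end would lag. C9-C1 was therefore expected to be the shorter of the two forming bonds at the transition state.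

On the height of the barrier, the forecaster reasoned that an alkyne should be somewhat less reactive than a comparable alkene. The pyridyl ring should help, and the tert-butyl group should cost a little. The forecaster guessed one figure for the barrier above the complex of the two partners and one length for each forming bond. It reasoned that the alkyne would keep much of its triple-bond character and that the dipole would bend modestly. It concluded that the transition state would lie early.

The calculation starts from the same two molecules. The path runs in one stage. The saddle point on this path has a single imaginary frequency of 425i cm-1. Its optimised structure has C9-C1 measuring 2.34 Å at the transition state. Of that contact, the forecast of 2.25 Å for C9-C1 was 0.09 Å too short, which counts as a hit. The nitrogen-carbon contact in the same structure is N8-C7 measuring 2.19 Å. The forecast of 2.55 Å for N8-C7 was 0.36 Å too long. The guess that C9-C1 would be the shorter of the two forming bonds did not hold. The path ends with C9-C1 measuring 1.51 Å at the product end of the path and N8-C7 measuring 1.42 Å.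

Distances alone leave open how much of each bond exists at the saddle point, and bond orders address that question. Here, by bond order is meant the Wiberg bond order in the IAO basis, by charge the IAO charge, at B3LYP-D3(BJ)/def2-SVP. The structure carries a C9-C1 bond order of 0.27 at the transition state and an N8-C7 bond order of 0.31. The bonds of the two starting molecules stand at a C9-N4 bond order of 1.33, a C1-C7 bond order of 2.50 and an N4-N8 bond order of 2.26. The two forming bonds have made 27% of their change in bond order on average. On the position of the saddle point along the path, the blind forecast that the transition state would be early holds: this is an early transition state. N8-C7 and C9-C1 are about equally far along at the transition state. Between the two partners, partner A has given up 0.14 e of charge at the transition state, and partner B has taken up 0.14 e of charge at the transition state.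

The energies remain. For these, unless something else is named, an energy here is an electronic energy at ωB97M-V/def2-TZVP on geometries from B3LYP-D3(BJ)/def2-SVP in the gas phase and a barrier is counted from the complex of the two partners. Reaching the saddle point geometry asks something of each molecule: the electronic distortion energy of partner A at B3LYP-D3(BJ)/def2-SVP in the gas phase, 16.3 kcal/mol, is larger than that of partner B, 11.1 kcal/mol. Against that cost stands an electronic interaction energy of -17.9 kcal/mol between the two distorted partners at the transition state at B3LYP-D3(BJ)/def2-SVP in the gas phase. The 16.3 kcal/mol of electronic energy to distort partner A, the 11.1 kcal/mol of electronic energy to distort partner B and the electronic interaction energy of -17.9 kcal/mol between them add up to the barrier of 9.5 kcal/mol in electronic energy above the separated molecules at B3LYP-D3(BJ)/def2-SVP in the gas phase. The step closes its ring with a reaction energy of -53.2 kcal/mol at ωB97M-V/def2-TZVP//B3LYP-D3(BJ)/def2-SVP in the gas phase, in electronic energy, between the minima at the two ends of the path. The climb from the complex comes out as an 18.2 kcal/mol barrier at ωB97M-V/def2-TZVP//B3LYP-D3(BJ)/def2-SVP in the gas phase, in electronic energy, above the complex of the two partners. The blind forecast of 21.0 kcal/mol for the barrier in electronic energy above the complex of the two partners at ωB97M-V/def2-TZVP//B3LYP-D3(BJ)/def2-SVP in the gas phase was 2.8 kcal/mol too high.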